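The 1,3-dioxolan-2-yl member: `C[C@@H:3](C1OCCO1)[C:4](=O)[CH:5]=[N+:7]=[N-:1]>>C[C@@H:3](C1OCCO1)[CH:5]=[C:4]=O.[N:7]#[N:1]`. The acetyl(methyl)amino member: `CC(=O)N(C)[C@@H:3](C)[C:4](=O)[CH:5]=[N+:7]=[N-:1]>>CC(=O)N(C)[C@@H:3](C)[CH:5]=[C:4]=O.[N:7]#[N:1]`. Taken from left to right as drawn, the one reaction is a Wolff rearrangement and so is the other.

Both reactions share one reacting core, and in both the left-hand side is a single molecule, a diazo ketone: C3 is bonded to the carbonyl carbon C4, C4 to C5, and C5 carries the diazo unit of N7 and the terminal N1, with a positive formal charge on N7 and a negative one on N1. The right-hand side holds two molecules: a ketene, in which C5 is doubly bonded to C4 and C4 doubly bonded to its oxygen, and a molecule of dinitrogen made of N7 and N1. The bond C3-C5 is new on the right-hand side, and C3-C4 and C5-N7 are gone. C4-C5 rises to a double bond, and N7-N1, drawn double on the left-hand side, is a triple bond on the right-hand side. The group that changes stands on C3. In the 1,3-dioxolan-2-yl member it is a five-membered ring with two oxygens, attached through the carbon between them; in the acetyl(methyl)amino member it is a nitrogen bearing an acetyl and a methyl group, attached through that nitrogen. On each side of each reaction this group sits directly on C3, an atom whose bonds change.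

The structures of reactants and products were optimised once, at B3LYP-D3(BJ)/def2-SVP, and both levels use them; two reaction energies within 1.0 kcal/mol of each other are too close to call; otherwise the more negative one is named as the lower; only the level changes; the reaction energies stay electronic and in the gas phase; for both members the reaction energy is taken between the separate, relaxed molecules of the two sides, right-hand side less left-hand side. The reaction energies at B3LYP-D3(BJ)/def2-SVP are -23.1 kcal/mol (the 1,3-dioxolan-2-yl member) and -19.9 kcal/mol (the acetyl(methyl)amino member): the 1,3-dioxolan-2-yl member is lower in reaction energy by 3.2 kcal/mol. At ωB97M-V/def2-TZVP the reaction energy of the 1,3-dioxolan-2-yl member is -35.0 kcal/mol and that of the acetyl(methyl)amino member -31.9 kcal/mol: a difference of 3.1 kcal/mol, and the 1,3-dioxolan-2-yl member lies lower. Run the acetyl(methyl)amino member's reaction forwards and the 1,3-dioxolan-2-yl member's backwards, on paper: the energy of that exchange is the acetyl(methyl)amino member's reaction energy less the 1,3-dioxolan-2-yl member's. The shifts from B3LYP-D3(BJ)/def2-SVP to ωB97M-V/def2-TZVP are -11.9 kcal/mol (the 1,3-dioxolan-2-yl member) and -12.0 kcal/mol (the acetyl(methyl)amino member); the difference was +3.2 kcal/mol and becomes +3.1 kcal/mol: a change of 0.1 kcal/mol. In this class, where 135 pairs of 108 reactions are counted, a reaction energy shifts by 11.5 kcal/mol in the median, a difference by 0.3 kcal/mol (sizes only); eight in ten differences change by 0.9 kcal/mol at most; for the 63 pairs that can be ranked at B3LYP-D3(BJ)/def2-SVP, the ranking at ωB97M-V/def2-TZVP is the same in 55, reversed in none and too close to call in 8; this pair is part of that count. On a further pair from this class, the difference at B3LYP-D3(BJ)/def2-SVP serves as the estimate at ωB97M-V/def2-TZVP, to within 0.9 kcal/mol eight times out of ten; in 55 of the 63 ranked pairs the lower member stays the same; single reaction energies are shifted at least twice as much, 11.5 kcal/mol against 0.3 kcal/mol in the median; the accuracy of either level is not what these counts test. The rule, applied to this pair, misses by 0.1 kcal/mol, within the 0.9 kcal/mol allowed; at B3LYP-D3(BJ)/def2-SVP as at ωB97M-V/def2-TZVP, the lower reaction energy belongs to the 1,3-dioxolan-2-yl member.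

How often such an estimate holds was counted on some computed cases of the class; for further cases it may hold less often.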